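`C[SiH:9](C)[O:7]/[CH:8]=[CH:1]\[CH:4]=[N:2]\C(F)F`

Of the bonds N2-Si9 and O7-Si9, which has to be made and which broken in `C[SiH:9](C)[O:7]/[CH:8]=[CH:1]\[CH:4]=[N:2]\C(F)F>>C[SiH:9](C)[N:2](C(F)F)/[CH:4]=[CH:1]\[CH:8]=[O:7]`?

As drawn, from left to right, this step is a 1,5-shift of a silyl group from oxygen to nitrogen.

N2-Si9 is the new bond on the product side, and O7-Si9 is gone from it.

What is the molecule on the left? It is a silyl enol ether and an imine in one open chain. O7 is joined to Si9 and to C8, and C8 is double-bonded to C1. C1 is single-bonded to C4, and C4 is double-bonded to N2, the imine nitrogen.

What is the molecule on the right? It is an enamine and an aldehyde in one open chain. N2 is now an amine nitrogen with three single bonds, to Si9, to C4 and to the difluoromethyl carbon. C8 is the aldehyde carbon, and O7 is its carbonyl oxygen, bonded to no other atom.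

What changes in the chain between them? C4-C1 rises to a double bond, and C8-O7 rises to a double bond. N2-C4 drops to a single bond, and C1-C8 drops to a single bond.

What sits at the reacting atoms? Si9 carries two methyl groups and one hydrogen. N2 carries the difluoromethyl group, whose carbon holds two fluorines and one hydrogen.

Both levels are run on one set of geometries, from B3LYP-D3(BJ)/def2-SVP; the comparison is of electronic energies in the gas phase; a reaction energy is the difference between the reactant and the product, each at its lowest located minimum. The reaction energy of this step is 1.8 kcal/mol at M06-2X/def2-TZVP, 0.3 kcal/mol at ωB97M-V/def2-TZVP: a shift of -1.5 kcal/mol. In this class, with 66 steps counted, shifts run from -2.1 kcal/mol to -0.7 kcal/mol in eight cases of ten, with a median of -1.4 kcal/mol; this step is among those counted and lies inside that span. As to a further step of the class, the reaction energy at ωB97M-V/def2-TZVP is estimated as the one at M06-2X/def2-TZVP less 1.4 kcal/mol; the margin is 0.7 kcal/mol (how far the span above reaches from its median); that margin is on the change of level alone. Worked on this step, 1.8 kcal/mol less 1.4 kcal/mol makes 0.4 kcal/mol, where ωB97M-V/def2-TZVP gives 0.3 kcal/mol, a gap of 0.1 kcal/mol, inside the margin.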